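The reactant is one chain: a primary amide group bonded to a carbon that also bears a methyl group, and that carbon is bonded to an imine carbon which carries a second, terminal imine group.

`[H]/N=[C:7](\[CH:5]=N\[H])[CH:4](C)[C:3](N)=O>>C[CH:4]=[C:7]=N.[H]/N=[CH:5]/[C:3](N)=O`

As drawn, the amide carbon changes places. C3-C5 forms, C4-C3 breaks and C7-C5 breaks, and two molecules result: a ketenimine with a methyl group and an amide joined to an imine carbon. The reacting atoms form a ring of four atoms at the transition state.

On the product side, the product end of the path is one complex in which the product molecules lie side by side.

The IAO charges on the labelled atoms, at B3LYP-D3(BJ)/def2-SVP, in e, each at the reactant end of the path, at the transition state and at the product end: C3 0.43, 0.39, 0.42; C4 -0.17, -0.17, -0.27; C7 0.16, 0.35, 0.19; C5 0.01, -0.06, 0.02.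

C7 is the imine carbon in the middle of the chain, bonded to its own nitrogen, to the methyl-bearing carbon and to the terminal imine carbon. In the calculation, C7 is more positive at the transition state than at either end of the path: by 0.19 e than at the reactant end, by 0.16 e than at the product end.

Again reactant end, transition state, product end of the path: the Wiberg orders (IAO basis, at B3LYP-D3(BJ)/def2-SVP) of the bonds that change: C3-C5 0.00, 0.61, 0.95; C4-C3 0.92, 0.81, 0.01; C7-C5 0.99, 0.22, 0.01; C4-C7 0.98, 1.07, 1.78.

C7-C5 joins the two imine carbons, and C4-C3 holds the amide group on the methyl-bearing carbon. The computed orders show that at the transition state C7-C5, which breaks, has gone through 79% of its change in bond order, the most among the bonds that form or break, and C4-C3, which breaks, through 12%, the least.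

A synchronicity of 1 would mean that the bonds that form or break (C3-C5, C4-C3 and C7-C5) have all gone through the same share of their change in bond order at the transition state; it is 0.61, and the bonds that only change their order are not counted in it.

Added up over the changing bonds that end at one atom, the Wiberg orders at the reactant end of the path, at the transition state and at the product end come to: C7 (C7-C5 and C4-C7): 1.97, 1.29, 1.79, lowest at the transition state.

Where a labelled carbon or hydrogen atom with two or more changing bonds is more positive at the transition state than at either end of the path, the sum of these bonds' orders is lowest at the transition state, by 0.10 or more against both ends, in 84 of every 100 such atoms in the steps computed for this set as this one was, neither lowest nor highest by that much in 15, and highest in 1; C7 belongs to the 84 with the lowest sum at the transition state.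

For the passage of the amide carbon C3 from one neighbour of C7 to the other, the calculation gives a barrier of 97.8 kcal/mol in electronic energy above the minimum at the reactant end of the path at ωB97M-V/def2-TZVP//B3LYP-D3(BJ)/def2-SVP in the gas phase.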